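`N#C[C:7]1=[C:4](C#N)[C@H:1]2[CH2:5][CH2:3][C@@H:11]1[CH:6]=[C:2]2C(F)(F)F`

Which groups stand around the reacting atoms? C1 and C11 are bridgeheads, each carrying one hydrogen. C1 has two neighbours in the unsaturated bridges: C4, which bears a cyano group, and C2, which bears the trifluoromethyl group. C11 has C7, which bears the second cyano group, and C6, which bears a hydrogen. C4 and C7 share a double bond, and so do C2 and C6. C5 and C3 are methylene carbons, and they link the two bridgeheads.

What does the step do to this frame? As drawn, it reads `N#C[C:7]1=[C:4](C#N)[C@H:1]2[CH2:5][CH2:3][C@@H:11]1[CH:6]=[C:2]2C(F)(F)F>>N#C[c:7]1[c:4](C#N)[cH:1][c:2](C(F)(F)F)[cH:6][cH:11]1.[CH2:5]=[CH2:3]`. As drawn, from left to right, this step is a retro-Diels-Alder loss of an alkene from a bicyclooctadiene to an arene. Two bonds break, C1-C5 and C11-C3. C5 and C3 leave as ethylene, and the other six carbons remain as a benzene ring.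

What would one expect from these structures? The forecaster reasoned that the new benzene ring would make the reaction release energy. The forecaster reasoned that the cyano and trifluoromethyl groups would weaken the bridging bonds. The forecaster thought that breaking two carbon-carbon single bonds in one concerted event would still cost real energy.

How high is the climb? Unless something else is named, an energy here is an electronic energy at ωB97M-V/def2-TZVP on geometries from B3LYP-D3(BJ)/def2-SVP in the gas phase, and a barrier is counted from the reactant at its lowest located minimum. For this step the calculation gives a 37.2 kcal/mol barrier in electronic energy above the reactant at its lowest located minimum at ωB97M-V/def2-TZVP//B3LYP-D3(BJ)/def2-SVP in the gas phase. The blind forecast of 32.0 kcal/mol for the barrier in electronic energy above the reactant at its lowest located minimum at ωB97M-V/def2-TZVP//B3LYP-D3(BJ)/def2-SVP in the gas phase came out 5.2 kcal/mol too low.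

What happens to that figure with the kind of energy? Adding the zero-point term gives a 34.2 kcal/mol barrier in electronic energy with zero-point energy above the reactant at its lowest located minimum at ωB97M-V/def2-TZVP//B3LYP-D3(BJ)/def2-SVP in the gas phase. The enthalpy of activation is the enthalpy of the saddle point minus that of the reactant, with zero-point and thermal motion counted in. For this quantity the calculation arrives at a 34.5 kcal/mol barrier in enthalpy above the reactant at its lowest located minimum at ωB97M-V/def2-TZVP//B3LYP-D3(BJ)/def2-SVP in the gas phase. The step to free energy brings a 33.8 kcal/mol barrier in free energy (harmonic, 1 atm) above the reactant at its lowest located minimum at ωB97M-V/def2-TZVP//B3LYP-D3(BJ)/def2-SVP in the gas phase. The low-mode treatment yields a 33.8 kcal/mol barrier in free energy (low modes after Grimme, 1 atm) above the reactant at its lowest located minimum at ωB97M-V/def2-TZVP//B3LYP-D3(BJ)/def2-SVP in the gas phase. The change of standard state yields a 33.8 kcal/mol barrier in free energy (harmonic, 1 M) above the reactant at its lowest located minimum at ωB97M-V/def2-TZVP//B3LYP-D3(BJ)/def2-SVP in the gas phase. Both treatments at once yield a 33.8 kcal/mol barrier in free energy (low modes after Grimme, 1 M) above the reactant at its lowest located minimum at ωB97M-V/def2-TZVP//B3LYP-D3(BJ)/def2-SVP in the gas phase.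

What does the level of theory do? The barrier in electronic energy above the reactant at its lowest located minimum in the gas phase, always with the saddle point and the minima on both sides as optimised at B3LYP-D3(BJ)/def2-SVP, comes to 30.9 kcal/mol at B3LYP-D3(BJ)/def2-SVP, 37.5 kcal/mol at PBE0-D3(BJ)/def2-SVP, 40.1 kcal/mol at ωB97X-D/def2-SVP, 37.8 kcal/mol at ωB97X-D/def2-TZVP and 37.2 kcal/mol at ωB97M-V/def2-TZVP. Counted against the level that supplied the geometries, going from B3LYP-D3(BJ)/def2-SVP to PBE0-D3(BJ)/def2-SVP//B3LYP-D3(BJ)/def2-SVP, in electronic energy in the gas phase, raises the barrier, counted from the reactant at its lowest located minimum, by 6.6 kcal/mol. Next in line, going from B3LYP-D3(BJ)/def2-SVP to ωB97X-D/def2-SVP//B3LYP-D3(BJ)/def2-SVP, in electronic energy in the gas phase, raises the barrier, counted from the reactant at its lowest located minimum, by 9.2 kcal/mol. And finally, going from B3LYP-D3(BJ)/def2-SVP to ωB97X-D/def2-TZVP//B3LYP-D3(BJ)/def2-SVP, in electronic energy in the gas phase, raises the barrier, counted from the reactant at its lowest located minimum, by 6.9 kcal/mol.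

Where does the step lead? The path ends on a reaction energy in electronic energy between the minima at the two ends of the path at ωB97M-V/def2-TZVP//B3LYP-D3(BJ)/def2-SVP in the gas phase that comes to 5.5 kcal/mol. The geometry search shows a reaction energy in electronic energy between the minima at the two ends of the path at B3LYP-D3(BJ)/def2-SVP in the gas phase that comes to 1.7 kcal/mol. The separated products show a reaction energy in electronic energy between the separate, relaxed molecules of the two sides at ωB97M-V/def2-TZVP//B3LYP-D3(BJ)/def2-SVP in the gas phase that comes to 9.2 kcal/mol. The blind forecast of -25.0 kcal/mol for the reaction energy in electronic energy between the separate, relaxed molecules of the two sides at ωB97M-V/def2-TZVP//B3LYP-D3(BJ)/def2-SVP in the gas phase came out 34.2 kcal/mol too low.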